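`CC(C)(c1ccc(C#N)cc1)[CH:1]=[O+:4][BH3-:8]`

The reacting carbon C1 of the reactant bears one hydrogen and a quaternary carbon; that quaternary carbon carries two methyl groups and a benzene ring, and the ring bears a cyano group at its para position. C1 is doubly bonded to O4, which is drawn with a formal positive charge. O4 is singly bonded to the boron B8, which is drawn with a formal negative charge and carries three hydrogens, H8 among them. The reaction as drawn is `CC(C)(c1ccc(C#N)cc1)[CH:1]=[O+:4][BH3-:8]>>CC(C)(c1ccc(C#N)cc1)[CH2:1][O:4][BH2:8]`. The step drawn here, read from left to right, is a hydride shift from boron to carbon in the Lewis adduct of a borane and a carbonyl compound. C1 bears one hydrogen in the reactant, so the carbonyl part of the adduct is an aldehyde. The quaternary carbon next to C1 bears no hydrogen, and it keeps its two methyl groups and its ring on both sides of the arrow, as does the ring its cyano group. Read along the bonds, the four named atoms form an open chain running from C1 through O4 and B8 to H8, so the hydrogen at one end of the chain becomes bound to the carbon at the other end. The bond B8-H8 breaks and the new bond H8-C1 forms. C1-O4 drops to a single bond. B8-O4 is drawn as a single bond on both sides. In the product, `[BH2:8][O:4][CH2:1]C(C)(C)c1ccc(C#N)cc1`, C1 bears two hydrogens, the former H8 among them, and has four neighbours where the reactant gave it three. B8 bears two hydrogens and O4, three neighbours where the reactant gave it four, and both formal charges are gone.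

Electronic energies in the gas phase, barriers from the reactant at its lowest located minimum; both levels on geometries from B3LYP-D3(BJ)/def2-SVP. From B3LYP-D3(BJ)/def2-SVP to ωB97M-V/def2-TZVP this step's barrier goes from 14.8 kcal/mol to 13.2 kcal/mol: by -1.6 kcal/mol. The class's own record, 30 steps computed alike: a median move of -1.6 kcal/mol, eight of ten from -2.8 kcal/mol to -0.9 kcal/mol: this step lies inside that span. Add the class's median to a barrier at B3LYP-D3(BJ)/def2-SVP: in eight of ten or more of these steps the sum lay within 1.2 kcal/mol of the barrier at ωB97M-V/def2-TZVP; on a next step of the class allow for as much. Held against this step: the sum, 13.2 kcal/mol, lies 0.0 kcal/mol from the barrier at ωB97M-V/def2-TZVP, 13.2 kcal/mol: inside the allowance.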